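Start with what hangs on the ring: in `C[n:6]1[n:5][n:8][c:7](-c2ccccc2C2CCC2)[n:3]1>>C[N-:6][N+:3]#[C:7]c1ccccc1C1CCC1.[N:5]#[N:8]`, a methyl group sits on N6 and an aryl group sits on C7. The aryl group is a benzene ring with a cyclobutyl group on the carbon next to the one joined to C7, so that four-membered carbon ring stands close to the reacting carbon. N3, N5 and N8 carry no group at all; they are bare ring nitrogens. Going round the ring from the methyl-bearing nitrogen, the atoms run N6, N5, N8, C7, N3 and back to N6. The starting material is a five-membered ring of four nitrogens and one carbon, drawn with no formal charges.

The step drawn here, read from left to right, is a loss of dinitrogen from a 2,5-disubstituted tetrazole to a nitrile imine.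

Now follow the atoms from the left side of the drawing to the right. Two bonds break: C7-N8 and N6-N5. These two lie on either side of the N5 and N8 pair, so cutting both lifts that pair out of the ring as `[N:5]#[N:8]`, and N5-N8 is drawn as the triple bond of that small molecule. What remains is the open chain `C[N-:6][N+:3]#[C:7]c1ccccc1C1CCC1`. Its backbone is made of the three ring atoms left behind, with N3 standing between C7 and N6, just as it did in the ring. C7-N3 is drawn there as a triple bond. N3 carries a formal plus charge and N6 a formal minus charge, and the chain as a whole is neutral. No bond forms between atoms that were not already joined in the ring. The methyl group stays on N6, the aryl group stays on C7, and the cyclobutyl group stays where it was on the benzene ring. One molecule goes in and two come out, and the question left is how far the two breaking bonds have come at the top of the path.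

Energies are electronic, at B3LYP-D3(BJ)/def2-SVP in the gas phase, counted from the minimum at the reactant end of the path; how far a bond has come means the share made of its change in Wiberg bond order between the path's two ends. This step's barrier is 42.2 kcal/mol and its reaction energy +21.8 kcal/mol. At the saddle point C7-N8 measures 1.83 Å (bond order 0.51) and N6-N5 measures 2.11 Å (bond order 0.35). 68%: so far, on the mean, the two breaking bonds have come at the saddle point; over 215 steps of the class, computed alike, the median is 68%, and the middle eight tenths run from 67% to 70%: this step lies at that median. Halved at the median of their reaction energies, +18.9 kcal/mol, these steps show a median of 68% at the saddle points of the less uphill half and of 68% in the other half: within a point of each other: in this class the two halves do not part; this step is of the more uphill half. Beside two other classes computed alike, from the most downhill on, each with its median reaction energy and the median of how far the bonds have come at its saddle points: 662 steps of the kind a 1,3-dipolar cycloaddition of a nitrile sulfide to an alkene: -34.8 kcal/mol, 27%; 468 steps of the kind a 1,3-dipolar cycloaddition of an azide to an alkene: -20.4 kcal/mol, 35%; this step's own class, 215 steps: +18.9 kcal/mol, 68%. In this step's class the bonds have come within 2 points of the class's median in eight of ten or more of the steps: so much to allow for on a next step of the class. At the more reliable ωB97M-V/def2-TZVP the median reaction energy for the 1,3-dipolar cycloaddition of a nitrile sulfide to an alkene would be about -45 kcal/mol in place of -34.8 kcal/mol.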